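The reactant `C/[C:2](O)=[N:8]/[CH:6](C)[CH:3]=O` carries its groups in a short chain. C2 bears a methyl group and a hydroxy group and is drawn with a double bond to N8. N8 is joined by a single bond to C6, which bears a methyl group, a hydrogen and the formyl carbon C3. In the product `C[C:2](O)(/[N:8]=[CH:6]\C)[CH:3]=O` the formyl carbon sits on C2, beside the methyl and hydroxy groups, and the double bond is drawn between N8 and C6.

Which bonds must change? C2-C3 forms and C6-C3 breaks. C6-N8 rises to a double bond, and C2-N8 drops to a single bond. The reacting atoms C2, N8, C6 and C3 make up a ring of four atoms at the transition state.

What would one expect from the structures alone? The forecaster pictured the formyl carbon bridging C6 and C2 in one saddle point. It reasoned that the formyl group should migrate tolerably, since its carbonyl could take up electron density while in transit. The forecaster thought that the hydroxy group on C2 would push density toward N8. Yet the forecaster argued that overlap in a four-centre arrangement would be poor, so the barrier should be large. The forecaster judged that the product would lie above the reactant, so the transition state should be late. From that lateness the forecaster inferred that the old bond to C6 would give way before the new bond to C2 builds up. The forecaster assumed that the formyl carbon would stay attached throughout, so the path should show no hidden minimum and run as one stage.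

Two conventions are needed for the walk along the path. On the energies, what follows is electronic energy at B3LYP-D3(BJ)/def2-SVP in the gas phase wherever nothing else is named, with each barrier counted from the minimum at the reactant end of the path. On the bonding measures, the bond orders are of Wiberg's kind, in the IAO basis and the charges are IAO charges.

Where does the formyl carbon stand near the reactant end of the stretch? In the calculation, 4% into the stretch of the path in which the bonds change, the electronic energy at B3LYP-D3(BJ)/def2-SVP in the gas phase stands at 26.5 kcal/mol above the minimum at the reactant end of the path; C2-C3 is 2.41 Å long (bond order 0.07), C6-C3 is 1.59 Å long (0.92).

The next thing to look at is the middle of the stretch, where C3 sits between its two partners. There, 50% into that stretch the energy stands at 72.4 kcal/mol; C2-C3 is 2.03 Å long (bond order 0.39), C6-C3 is 2.08 Å long (0.40).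

Where does the saddle point lie? The computed path shows that the transition state lies at 49% of the stretch of the path in which the bonds change. Concerning its position, the blind forecast that the transition state would be late does not hold: judged by how far the bond changes have come, the transition state is central.

How do the changes at the formyl carbon share out along the stretch? The calculation finds that C6-C3 reaches half of its change at 44% of the stretch of the path in which the bonds change, and that C2-C3 reaches half of its change at 55% of that stretch. Turning to the sequence: the blind forecast that C6-C3 would change before C2-C3 along the path has the numbers leaning in its favour: they put C6-C3 ahead, though not by enough on every measure for a firm call.

How many stages does the path have? The forecast that the path would run in one stage holds: the path has a single stage.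

How high is the top? The path's own level yields a barrier in electronic energy above the minimum at the reactant end of the path at B3LYP-D3(BJ)/def2-SVP in the gas phase that comes to 72.5 kcal/mol. A single-point refinement on the same geometries returns a barrier in electronic energy above the minimum at the reactant end of the path at ωB97M-V/def2-TZVP//B3LYP-D3(BJ)/def2-SVP in the gas phase that comes to 74.6 kcal/mol. As for the height, the blind forecast of 46.0 kcal/mol for the barrier in electronic energy above the minimum at the reactant end of the path at B3LYP-D3(BJ)/def2-SVP in the gas phase lies 26.5 kcal/mol under the calculated value.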